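Seeing `C(F)(CO[C@@:1]([NH2+:3]CCC)(C(C)([C@@H]1C=C[C@@]2([C@H](C1)C=C(C[C@@H]2O)C)COCOC)C)[O-:7])(F)F.[O:6]=[c:11]1[nH:8]cccc1>>C1C(C)=C[C@@H]2[C@](C=C[C@H](C2)C(C)(C)[C@@:1]([NH:3]CCC)([OH:7])OCC(F)(F)F)(COCOC)[C@H]1O.c1ccc[c:11]([n:8]1)[OH:6]`, the forecaster thought of the pyridone as a bifunctional shuttle working both sides of the adduct.

My own reading of the drawing comes next. In the substrate, C1 carries O7, N3, a trifluoroethoxy group and a quaternary carbon with two methyl groups. That carbon links C1 to a system of two six-membered rings sharing one bond, with a hydroxyl group and an ether side chain on it. None of those ring atoms bears a label in the drawn reaction. O7 carries the formal negative charge and N3 the formal positive one. N3 also bears a propyl group and two hydrogens, one of them H3. In the pyridone, H8 sits on the ring nitrogen N8, and O6 is double-bonded to C11. In the products, the former H8 sits on O7 and the former H3 sits on O6, which leaves N3 neutral and N8 a bare ring nitrogen. Two bonds form, O7-H8 and H3-O6, and two break, N3-H3 and N8-H8.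

The drawing shows a proton relay via 2-pyridone which converts a zwitterionic tetrahedral adduct into the neutral one.

The forecaster reasoned that in the gas phase the charge-separated adduct would be a very high-energy form. The trifluoroethoxy group was thought to tame the oxyanion only partly. The forecaster expected neutralising the adjacent charges to release a great deal of energy. It reasoned that the partners would sit close together and need little heavy-atom motion. The forecaster pictured a concerted passage in which a strongly basic O7 would pull H8 first. The ammonium proton would come next as negative charge built on the pyridone ring. The forecaster reasoned that H8 would lie near the middle of its transfer, slightly closer to O7, given shorter oxygen-hydrogen bonds and the stronger base in the alkoxide. The forecaster assumed that zero-point loss in the transferring modes would largely erase the electronic barrier. It judged that the free-energy correction would stay modest for partners organised beforehand.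

The energies and structures were produced by OrbMol v2, a neural network potential.

Gas-phase free energy (1 atm, 298 K, low modes after Grimme) is meant, measured from the minimum on the reactant side; at the start of the path the molecules form a single complex.

For the overall energy balance of the step, the calculation reports a reaction energy of -1.2 kcal/mol between the minima at either end, with the products still together as one complex. At this level, and between these complexes, the step releases less energy than the forecaster expected.

How high is the climb? The computed answer is a 3.3 kcal/mol barrier. Just one starting conformer and arrangement of the partners was followed.

The blind forecast of 3.0 kcal/mol for the barrier lay 0.3 kcal/mol too low.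

Now the geometry, and with it what the bond numbers mean. GFN2-xTB supplied the Wiberg bond orders.

The two transferring hydrogens begin on nitrogen, and the reactants have N3-H3 of length 1.04 Å at the path's start and an N8-H8 distance of 1.04 Å at the path's start. On the other side of the step, the products have an O7-H8 separation of 1.00 Å at the product end and an H3-O6 distance of 0.99 Å in the path's last minimum.

Between those two pictures lies the saddle point. Around H3 it shows N3-H3 of length 1.14 Å in the transition structure and an H3-O6 distance of 1.40 Å at the transition state. The bond orders around H3 come to an N3-H3 bond order of 0.62 and an H3-O6 bond order of 0.25.

Among the heavy-atom bonds, the saddle point has a C1-O7 bond order of 1.11, a C1-N3 bond order of 0.85 and an O6-C11 bond order of 1.36.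

Around H8, the optimised structure shows an O7-H8 bond order of 0.52 and an N8-H8 bond order of 0.35.

The oxygen side of H8 comes to an O7-H8 distance of 1.14 Å at the saddle.

The guess of 1.20 Å for O7-H8 turned out 0.06 Å too long.

The nitrogen side of H8 comes to an N8-H8 distance of 1.36 Å at the saddle point.

The guess of 1.30 Å for N8-H8 proved 0.06 Å too short. The potential was trained to match ωB97M-V with def2-TZVPD. The energy of the saddle point was lowered by three tenths of a kcal/mol, to agree with DFT on steps of this kind.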